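The carbodiimide `C[N:2]=[C:4]=NC(F)(F)F` has C4 doubly bonded to two nitrogens: N2, which carries a methyl group, and a second nitrogen, which carries a trifluoromethyl group. Formic acid, `[O:6]=[CH:1][OH:7]`, has C1 bearing one hydrogen, a doubly bonded O6 and a singly bonded O7, and O7 carries the acidic hydrogen H7. The reaction is `C[N:2]=[C:4]=NC(F)(F)F.[O:6]=[CH:1][OH:7]>>C[NH:2]/[C:4](=N/C(F)(F)F)[O:6][CH:1]=[O:7]`. The step drawn here, read from left to right, is an addition of a carboxylic acid to a carbodiimide over a ring of six, giving the O-acylisourea. Reading the two sides against each other, C4-O6 forms and N2-H7 forms, while O7-H7 breaks. N2-C4 drops to a single bond, O6-C1 drops to a single bond, and C1-O7 rises to a double bond. The nitrogen with the trifluoromethyl group keeps its double bond to C4. The two oxygens of the acid thus exchange roles: the one that was doubly bonded to C1 now links C1 to C4, and the one that held the hydrogen is now the carbonyl oxygen.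

The saddle point and the minima on both sides were optimised at B3LYP-D3(BJ)/def2-SVP in the gas phase, and every other level named below is a single point on those geometries. How high is the barrier of this step, what is its reaction energy, and how far do these two numbers differ from level to level? Unless something else is named, an energy here is an electronic energy at B3LYP-D3(BJ)/def2-SVP in the gas phase and a barrier is counted from the complex of the two partners. The optimisation level itself places the saddle point at a barrier of 14.5 kcal/mol in electronic energy above the complex of the two partners at B3LYP-D3(BJ)/def2-SVP in the gas phase. For the two ends of the path, it returns a -14.2 kcal/mol reaction energy in electronic energy between the minima at the two ends of the path at B3LYP-D3(BJ)/def2-SVP in the gas phase.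

The first single point yields a barrier of 16.6 kcal/mol in electronic energy above the complex of the two partners at M06-2X/6-31G(d)//B3LYP-D3(BJ)/def2-SVP in the gas phase. Its value for the ends of the path is a -18.6 kcal/mol reaction energy in electronic energy between the minima at the two ends of the path at M06-2X/6-31G(d)//B3LYP-D3(BJ)/def2-SVP in the gas phase. Set against B3LYP-D3(BJ)/def2-SVP, M06-2X/6-31G(d)//B3LYP-D3(BJ)/def2-SVP raises the barrier, counted from the complex of the two partners, by 2.1 kcal/mol; both barriers are in electronic energy in the gas phase.

The next single point has the same functional with another basis set, and the step there shows a barrier of 17.9 kcal/mol in electronic energy above the complex of the two partners at M06-2X/def2-TZVP//B3LYP-D3(BJ)/def2-SVP in the gas phase. The path ends with a -15.3 kcal/mol reaction energy in electronic energy between the minima at the two ends of the path at M06-2X/def2-TZVP//B3LYP-D3(BJ)/def2-SVP in the gas phase. Set against B3LYP-D3(BJ)/def2-SVP, M06-2X/def2-TZVP//B3LYP-D3(BJ)/def2-SVP raises the barrier, counted from the complex of the two partners, by 3.4 kcal/mol; both barriers are in electronic energy in the gas phase.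

Two further functionals remain, each with that second basis set. The first of them assigns the step a barrier of 17.3 kcal/mol in electronic energy above the complex of the two partners at ωB97M-V/def2-TZVP//B3LYP-D3(BJ)/def2-SVP in the gas phase. Its counterpart for the ends of the path is a -15.5 kcal/mol reaction energy in electronic energy between the minima at the two ends of the path at ωB97M-V/def2-TZVP//B3LYP-D3(BJ)/def2-SVP in the gas phase. Set against B3LYP-D3(BJ)/def2-SVP, ωB97M-V/def2-TZVP//B3LYP-D3(BJ)/def2-SVP raises the barrier, counted from the complex of the two partners, by 2.8 kcal/mol; both barriers are in electronic energy in the gas phase. The last single point assigns the step a barrier of 18.5 kcal/mol in electronic energy above the complex of the two partners at ωB97X-D/def2-TZVP//B3LYP-D3(BJ)/def2-SVP in the gas phase. For the ends of the path, it comes to a -14.4 kcal/mol reaction energy in electronic energy between the minima at the two ends of the path at ωB97X-D/def2-TZVP//B3LYP-D3(BJ)/def2-SVP in the gas phase. Set against B3LYP-D3(BJ)/def2-SVP, ωB97X-D/def2-TZVP//B3LYP-D3(BJ)/def2-SVP raises the barrier, counted from the complex of the two partners, by 4.0 kcal/mol; both barriers are in electronic energy in the gas phase.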